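The question is what the step `C[C@@:8](N)([OH:3])[C:7](N)(O)[OH:2]>>C[C@:8](N)([OH:2])[C:7](N)(O)[OH:3]` changes in its structures and what its barrier comes to. The bonds to be made are C7-O3 and C8-O2, and the bonds to be broken are C7-O2 and C8-O3. In this step, as in every member of its class, two carbon-oxygen bonds form and two carbon-oxygen bonds break; the members are steps that start from one molecule, all from two public data sets and recomputed here. Of a structure only the changing bonds, and which of them have an atom in common, decide on membership; 9 non-hydrogen atoms is the largest member's size.

The reactant is one neutral molecule of eight non-hydrogen atoms, built on a chain of three carbons: a methyl group, then C8, then C7 at the far end of the chain. C8 carries the methyl group, an amino group, the hydroxyl group of O3 and C7. These four substituents are all different, and C8 is a stereocentre. C7 carries C8, an amino group and two hydroxyl groups, one of them that of O2 and the other unlabelled. O2 and O3 are both hydroxyl oxygens, and they stand on neighbouring carbons. At the saddle point the reacting atoms C7, O2, C8 and O3 form a ring of four atoms. In the product, O2 is the hydroxyl oxygen on C8 and O3 is a hydroxyl oxygen on C7. With the labels set aside, the drawn product has the opposite configuration at C8 and is the mirror image of the drawn reactant.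

The two barriers told here count from the minimum at the reactant end of the path; in this class one molecule passes through the saddle point; all at B3LYP-D3(BJ)/def2-SVP, geometries and harmonic frequencies too, as an ideal gas at 298.15 K and 1 atm. Three terms lead from the electronic barrier to the free energy of activation: zero-point energy, thermal enthalpy, and minus the temperature times the entropy, each as a change. -5.2 kcal/mol: that is the correction of this step, whose barrier is 80.7 kcal/mol in electronic energy and 75.5 kcal/mol in free energy. By itself the entropy term is -1.6 kcal/mol: on one molecule's way to the saddle point, translation and nearly all rotation stay as they were. Counted over 127 of the class's steps, the correction has a median of -3.5 kcal/mol; the middle four fifths reach from -4.9 kcal/mol to -2.6 kcal/mol; the step told here lies under that range. An estimate for a further step of the class: its electronic barrier with 3.5 kcal/mol taken off, give or take 1.4 kcal/mol; at least four counted steps in five bear that out. Here: 77.2 kcal/mol with the median correction, 75.5 kcal/mol by the calculation: 1.7 kcal/mol apart, outside the margin.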